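`[Pd:2]<-1([c:6]2c(n(C)nc2CCC)C(Nc2sc(nn2)C(F)(F)F)=O)([Br:4])(<-[C:5]2N(c3c(C)cc(C)cc3C)C=CN2c2c(cc(cc2C)C)C)<-[CH2:3]=[CH:1]1C#N`

Next to the metal we find C6, a ring carbon of a pyrazole, and C1 and C3, the alkene carbons of acrylonitrile, held side-on with the nitrile on C1. Let us put the whole step on the board: `[Pd:2]<-1([c:6]2c(n(C)nc2CCC)C(Nc2sc(nn2)C(F)(F)F)=O)([Br:4])(<-[C:5]2N(c3c(C)cc(C)cc3C)C=CN2c2c(cc(cc2C)C)C)<-[CH2:3]=[CH:1]1C#N>>[Pd:2]1(<-[c:6]2([CH2:3][C@@H:1]1C#N)c(C(Nc1nnc(s1)C(F)(F)F)=O)n(nc2CCC)C)(<-[C:5]1N(c2c(C)cc(cc2C)C)C=CN1c1c(C)cc(cc1C)C)[Br:4]`. What happens here is the shift of an aryl carbon from palladium to a bound alkene. In the starting complex Pd2 bears a dimesityl imidazolylidene carbene and bromide. The neural network potential OrbMol v2 gave both energies and geometries.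

Further out, the pyrazole carries a methyl group on one nitrogen, a propyl chain on the carbon beside the other nitrogen, and an amide whose nitrogen joins a thiadiazole bearing a trifluoromethyl group. In the drawing C6-C3 forms while Pd2-C3 breaks, Pd2-C6 loosens and C1-C3 drops from a double to a single bond. In the final drawing C1 holds Pd2, the nitrile and C3, while C3 joins C6.

What does the drawing leave open? Does the alkene begin upright on Pd2, or near the plane of the other ligands? Which groups sit opposite each other on the metal? What becomes of the hold of Pd2 on C6? We take these in turn. The alkene starts near the plane of the other ligands, so no turn from an upright form is in the barrier. On Pd2, C6 lies opposite Br4 at the start and C1 opposite C5 at the end; forms with the ligands rearranged were left out. C6 stays on Pd2 at the end in a looser hold, drawn as an arrow.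

Now the shape. How far along is the new carbon-carbon link when the saddle point arrives? C6-C3 goes from 2.73 Å at the start to 2.01 Å at the saddle point and to 1.52 Å at the end. And what is happening at the metal by then? Has C6 begun to let go? Pd2-C6 is 2.03 Å at the start and 2.09 Å at the saddle point. Has C3? Pd2-C3 reads 2.43 Å in the transition structure, against 2.38 Å at the start and 2.71 Å at the end. What of the alkene itself, and of C1, which keeps its link to Pd2? At the start C1-C3 is 1.35 Å, at the transition state 1.42 Å, at the end 1.53 Å. Pd2-C1 passes from 2.13 Å in the transition state to 2.05 Å at the end. Do the carbene and the bromide move with all this? Pd2-C5 is 2.06 Å at the transition state, against 2.02 Å at the start and 2.12 Å at the end. At the transition state Pd2-Br4 reads 2.46 Å; it is 2.51 Å at the start and 2.42 Å at the end.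

What does all this cost, and what comes back? OrbMol v2 was fitted to ωB97M-V/def2-TZVPD; a small network trained at that level on like steps corrected its electronic energies. We read the energies in order. The measure is gas-phase electronic energy, from the starting form. The climb passes through a saddle point 9.2 kcal/mol above the start. The barrier comes from one initial conformer. The step ends 11.3 kcal/mol below its start. The other steps of the cycle were not computed.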